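`CC(=O)OC[C@:4]1([N:6](C)C)[N:5]=[N:9]1`

C4 is the atom to watch. It stands in a three-membered ring with N5 and N9, and those two nitrogens are joined by a double bond. Outside the ring, C4 carries a dimethylamino group through N6 and a methylene group that bears an acetate ester. The step as drawn is `CC(=O)OC[C@:4]1([N:6](C)C)[N:5]=[N:9]1>>CC(=O)OC[C:4][N:6](C)C.[N:5]#[N:9]`. Read from left to right, C4-N5 and C4-N9 both break, and N5-N9 is drawn as a triple bond on the right.

The step drawn here, read from left to right, is a loss of dinitrogen from a diazirine to a carbene.

What has to be known before anyone quotes the barrier of this step? The kind of energy, and the point from which the count starts. How far does the number move when either one is changed? Throughout, energies are given in electronic energy at ωB97M-V/def2-TZVP//B3LYP-D3(BJ)/def2-SVP in the gas phase, unless something else is named, and a barrier is counted from the reactant at its lowest located minimum. On that count, the calculation gives the step a barrier of 18.3 kcal/mol in electronic energy above the reactant at its lowest located minimum at ωB97M-V/def2-TZVP//B3LYP-D3(BJ)/def2-SVP in the gas phase.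

Does that number survive once vibrations are counted? The next kind of energy brings a barrier of 16.5 kcal/mol in electronic energy with zero-point energy above the reactant at its lowest located minimum at ωB97M-V/def2-TZVP//B3LYP-D3(BJ)/def2-SVP in the gas phase.

And enthalpy? The enthalpy of activation is the difference in enthalpy between the saddle point and the reactant. For this step the calculation arrives at a barrier of 16.8 kcal/mol in enthalpy above the reactant at its lowest located minimum at ωB97M-V/def2-TZVP//B3LYP-D3(BJ)/def2-SVP in the gas phase. Seen as a shift, going from electronic energy to enthalpy at B3LYP-D3(BJ)/def2-SVP in the gas phase lowers the barrier, counted from the reactant at its lowest located minimum, by 1.5 kcal/mol.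

What of free energy? The same saddle point stands at a barrier of 16.0 kcal/mol in free energy (harmonic, 1 atm) above the reactant at its lowest located minimum at ωB97M-V/def2-TZVP//B3LYP-D3(BJ)/def2-SVP in the gas phase. Seen as a shift, going from electronic energy to free energy (harmonic, 1 atm) at B3LYP-D3(BJ)/def2-SVP in the gas phase lowers the barrier, counted from the reactant at its lowest located minimum, by 2.3 kcal/mol.

How much hangs on the treatment of the low modes? The treatment after Grimme brings a barrier of 16.1 kcal/mol in free energy (low modes after Grimme, 1 atm) above the reactant at its lowest located minimum at ωB97M-V/def2-TZVP//B3LYP-D3(BJ)/def2-SVP in the gas phase.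

Does the standard state change the answer? The harmonic treatment comes to a barrier of 16.0 kcal/mol in free energy (harmonic, 1 M) above the reactant at its lowest located minimum at ωB97M-V/def2-TZVP//B3LYP-D3(BJ)/def2-SVP in the gas phase. The treatment after Grimme comes to a barrier of 16.1 kcal/mol in free energy (low modes after Grimme, 1 M) above the reactant at its lowest located minimum at ωB97M-V/def2-TZVP//B3LYP-D3(BJ)/def2-SVP in the gas phase.

One question is left: where does the count start? The path has a minimum of its own at its reactant end, and counting from there the calculation obtains a barrier of 16.1 kcal/mol in electronic energy above the minimum at the reactant end of the path at ωB97M-V/def2-TZVP//B3LYP-D3(BJ)/def2-SVP in the gas phase.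

Where does the step lead?

The step has a reaction energy in electronic energy between the minima at the two ends of the path at ωB97M-V/def2-TZVP//B3LYP-D3(BJ)/def2-SVP in the gas phase that comes to -24.7 kcal/mol.

The path shows a reaction energy in electronic energy between the minima at the two ends of the path at B3LYP-D3(BJ)/def2-SVP in the gas phase that comes to -20.8 kcal/mol.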